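`COC(=O)[N:8]=[N+:7]=[N-:4].FC(F)[C:5]#[CH:6]>>COC(=O)[n:8]1[n:7][n:4][cH:6][c:5]1C(F)F`

`COC(=O)[N:8]=[N+:7]=[N-:4].COC(=O)C[C:5]#[CH:6]>>COC(=O)C[c:5]1[n:8](C(=O)OC)[n:7][n:4][cH:6]1`

The two reactions shown share their class: either one, taken from left to right as drawn, is a 1,3-dipolar cycloaddition of an azide to an alkyne.

The difluoromethyl member and the (methoxycarbonyl)methyl member start from the same azide, its chain N8, N7, N4 carrying a methoxycarbonyl group on N8, and each takes a terminal alkyne with C5 and C6 as the alkyne carbons and a hydrogen on C6. On the left-hand side of each stand these two separate molecules; on the right-hand side stands one molecule. That product carries a five-membered ring of three nitrogens and two carbons. The ring runs N8, N7, N4, C6, C5 and back to N8. The right-hand side has two bonds that the left-hand side has not: N8-C5 forms, and N4-C6 forms. No connection is gone: each pair of atoms bonded on the left-hand side is still bonded on the right-hand side. The triple bond C5-C6 becomes a ring bond, and the plus and minus charges drawn on N7 and N4 are gone. The one group that changes sits on C5. In the difluoromethyl member it is a difluoromethyl group; in the (methoxycarbonyl)methyl member it is a (methoxycarbonyl)methyl group, whose ester group stands one methylene carbon away from C5. On the left-hand side the group is bonded to the alkyne carbon C5, an atom whose bonds change; on the right-hand side it is bonded to that same atom, now a ring carbon beside N8.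

The four numbers rest on the structures optimised at B3LYP-D3(BJ)/def2-SVP; for both members the reaction energy is taken between the separate, relaxed molecules of the two sides, right-hand side less left-hand side; reaction energies are ranked with their signs, the more negative being the lower, and not ranked at 1.0 kcal/mol or less apart; only the level changes; the reaction energies stay electronic and in the gas phase. At B3LYP-D3(BJ)/def2-SVP, -70.2 kcal/mol is computed as the reaction energy of the difluoromethyl member, -71.0 kcal/mol as that of the (methoxycarbonyl)methyl member; neither is named as the lower, since 0.8 kcal/mol is too close to call. For the reaction energy at ωB97M-V/def2-TZVP the calculation returns -68.5 kcal/mol for the difluoromethyl member and -69.6 kcal/mol for the (methoxycarbonyl)methyl member; the two differ by 1.1 kcal/mol, with the (methoxycarbonyl)methyl member the lower. The difference, the (methoxycarbonyl)methyl member's reaction energy less the difluoromethyl member's, is itself a reaction energy: that of a formal exchange, the (methoxycarbonyl)methyl member's reaction run forwards and the difluoromethyl member's run backwards. As the level changes, the difluoromethyl member's reaction energy shifts by +1.7 kcal/mol, the (methoxycarbonyl)methyl member's by +1.4 kcal/mol; the difference was -0.8 kcal/mol and becomes -1.1 kcal/mol: a change of 0.3 kcal/mol. For 420 pairs from 327 reactions of the class, signs aside, the median is 0.6 kcal/mol for a reaction energy's shift and 0.4 kcal/mol for a difference's change, and 0.8 kcal/mol bounds the change in eight pairs out of ten; for the 264 pairs that can be ranked at B3LYP-D3(BJ)/def2-SVP, the ranking at ωB97M-V/def2-TZVP is the same in 237, reversed in none and too close to call in 27; this pair was itself counted. Looking ahead to the next pair of this class, estimate the difference at ωB97M-V/def2-TZVP by the one at B3LYP-D3(BJ)/def2-SVP; eight times out of ten the two lie within 0.8 kcal/mol; the ranking is kept in 237 of 264 ranked pairs; for a single reaction energy the median shift is 0.6 kcal/mol, above the difference's 0.4 kcal/mol yet under two times that; what is measured is the change of level, not the error of either level. The rule, applied to this pair, misses by 0.3 kcal/mol, within the 0.8 kcal/mol allowed; at B3LYP-D3(BJ)/def2-SVP no lower member can be named, while at ωB97M-V/def2-TZVP the (methoxycarbonyl)methyl member lies lower.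

How often such an estimate holds was counted on some computed cases of the class; for further cases it may hold less often.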